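Begin at the reactant end of the path, before any bond has started to change, and keep your eye on two separate molecules. The reaction as drawn is `C[Si](C)(C)[N:3]=[N+:2]=[N-:8].NC(=O)[CH:4]=[CH2:7]>>C[Si](C)(C)[N:3]1[N:2]=[N:8][CH2:7][C@H:4]1C(N)=O`. The step drawn here, read from left to right, is a 1,3-dipolar cycloaddition of an azide to an alkene.

What do you have on the left? One partner is trimethylsilyl azide, a chain of three nitrogens: N3 is joined to N2 by a double bond, and N2 is joined to N8 by a double bond. N2 carries a formal positive charge, N8 a formal negative charge, and N3 none. Which end bears the silicon? N3 does: the trimethylsilyl group sits on it, while N8 is a bare terminal atom. The other partner is acrylamide, an alkene with a primary amide group. C7 is the methylene end, with two hydrogens. C4 carries one hydrogen and the amide group, which it holds through the carbonyl carbon.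

Now, which bonds change? Two bonds form: N3-C4 is a new bond, and N8-C7 is a new bond. No atom leaves, and nothing is marked as breaking. N3-N2 drops to a single bond, and C4-C7 drops to a single bond. N2-N8 is drawn as a double bond on both sides of the arrow, and the two formal charges are absent from the product.

What stands on the right, then? You have one molecule with a ring of five atoms, three nitrogens and two carbons. Read it round as N3, N2, N8, C7 and C4. The trimethylsilyl group stays on N3. C4 keeps its hydrogen and its amide group, and the product is drawn with one configuration at that carbon. C7 is now a methylene group between N8 and C4.

How do the ends pair up? The nitrogen with the silicon meets the carbon with the amide group, and the bare terminal nitrogen meets the methylene end. The two groups therefore stand on neighbouring ring atoms. At the saddle point, the reacting atoms form a ring of five atoms. How far have N3-C4 and N8-C7 come by then?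

A bond's progress is the share made of its change in Wiberg bond order from end to end of the path; the energies, electronic, in the gas phase, at B3LYP-D3(BJ)/def2-SVP, count from the complex of the two partners. 21.7 kcal/mol up to the saddle point, -13.1 kcal/mol from end to end of the path. At the saddle point N3-C4 measures 2.10 Å (bond order 0.36) and N8-C7 measures 2.05 Å (bond order 0.44). At the saddle point the two forming bonds have come 40% of their way on the mean; its class, 434 steps computed alike, has a median of 35%, with eight of ten from 26% to 39%: this step lies at the upper edge of that span, within a point of its end. Cut in two at their median reaction energy, -21.0 kcal/mol, these steps part so: the more downhill half has its saddle points at a median of 34%, the other half at 37%: in this class the bonds have come less far at the saddle points of the more downhill steps; this step is of the less downhill half. Its class beside two others computed alike, in the order of their median reaction energies; each gives that median and the median of how far the bonds have come at the saddle points: a diimide reduction of an alkyne, 67 steps: -89.5 kcal/mol, 15%; this step's class, 434 steps: -21.0 kcal/mol, 35%; a [2+2] cycloreversion of a cyclobutanone to a ketene and an alkene, 32 steps: +22.7 kcal/mol, 52%. Within 9 points of the median of this step's class: there lie eight of ten or more of its steps, and so much a next step of the class has to allow for; less far the more downhill that next step is.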